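`CC(=O)N(C)[CH2:3][C:5](=O)[CH:9]=[N+:8]=[N-:7]`

C3-C9 is the bond to be made, C3-C5 and C9-N8 are the bonds to be broken, and you can find all their atoms in the labels of the drawing: `CC(=O)N(C)[CH2:3][C:5](=O)[CH:9]=[N+:8]=[N-:7]>>CC(=O)N(C)[CH2:3][CH:9]=[C:5]=O.[N:8]#[N:7]`. The step drawn here, read from left to right, is a Wolff rearrangement.

What stands on the left? You have one molecule, a diazo ketone. An amide nitrogen carries a methyl group and an acetyl group, and it is bonded to C3, a methylene carbon. C3 is bonded to C5, the ketone carbon with its oxygen. C5 is bonded to C9, which has one hydrogen and the diazo group: C9 is double-bonded to N8, which bears the formal plus charge, and N8 is double-bonded to N7, which bears the formal minus charge.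

And on the right? You have two molecules. One is a ketene, with C5 double-bonded to its oxygen, and the other is dinitrogen, with N8 triple-bonded to N7.

Which bond is new? C3-C9 forms: C3 passes from C5 to C9, with its amide nitrogen attached. C5-C9 rises to a double bond. Which bonds are gone? C3-C5 breaks, and C9-N8 breaks. Both formal charges are absent from the right side.

Each reaction energy is taken between the separate, relaxed molecules of the two sides; electronic energies in the gas phase are used throughout; only the level of the energy changes: the geometries are those of B3LYP-D3(BJ)/def2-SVP. The reaction energy of this step is -24.3 kcal/mol at B3LYP/def2-SVP, -20.9 kcal/mol at B3LYP-D3(BJ)/def2-SVP, a shift of +3.4 kcal/mol. Over 110 counted steps of this class, shifts run from +2.1 kcal/mol to +3.8 kcal/mol in eight cases of ten, with a median of +3.0 kcal/mol; among those counted, this step lies inside that span. For a further step in this class, the reaction energy at B3LYP-D3(BJ)/def2-SVP is estimated as the one at B3LYP/def2-SVP plus 3.0 kcal/mol, usually to within 0.9 kcal/mol (how far the span above reaches from its median); what the margin covers is the shift's spread among the counted steps, not the error of either level. This step by the rule: -24.3 kcal/mol plus 3.0 kcal/mol comes to -21.3 kcal/mol, against -20.9 kcal/mol at B3LYP-D3(BJ)/def2-SVP; 0.4 kcal/mol apart, inside the margin.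

How often such an estimate holds was counted on some computed cases of the class; for further cases it may hold less often.

With the geometries unchanged, a better level, ωB97M-V/def2-TZVP, gives this step a reaction energy of -32.9 kcal/mol.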